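`c1ccc([C:8]#[N+:3][CH2-:7])cc1.C1CC1[N:5]=[CH2:2]`

Two bonds have to be made: C8-C2 and C7-N5. I find no drawn bond that has to break. Here is the whole change: `c1ccc([C:8]#[N+:3][CH2-:7])cc1.C1CC1[N:5]=[CH2:2]>>c1ccc([C:8]2=[N:3][CH2:7][N:5](C3CC3)[CH2:2]2)cc1`. As drawn, from left to right, this step is a 1,3-dipolar cycloaddition of a nitrile ylide to an imine.

Now I take the partners one at a time. The first partner is `c1ccc([C:8]#[N+:3][CH2-:7])cc1`. C8 carries the phenyl ring and a triple bond to N3. N3 holds the formal positive charge. C7 is the methylene end, with the formal negative charge, and it hangs on N3. That gives me a chain of three atoms: C8, N3 and C7. The second partner is `C1CC1[N:5]=[CH2:2]`. N5 carries the cyclopropyl ring and a double bond to C2.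

I pair up the ends. C8 goes to C2, and C7 goes to N5. So a ring closes through C8, N3, C7, N5 and C2. The product is `c1ccc([C:8]2=[N:3][CH2:7][N:5](C3CC3)[CH2:2]2)cc1`. Its ring has five members, two of them nitrogen. C2-N5 drops to a single bond. N3 ends up neutral, with a double bond to C8. The phenyl ring and the cyclopropyl ring come through unchanged.

That settles the drawing. I fix my terms next. Here the level is B3LYP-D3(BJ)/def2-SVP in the gas phase, energies are told in electronic energy and a barrier is measured from the complex of the two partners, save where something else is named. By bond order is meant the Wiberg bond order in the IAO basis, by charge the IAO charge. I will follow C8-C2 and C7-N5 along the path from the reactant end.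

Where does the transition state lie? The transition state comes at 46% of the stretch of the path in which the bonds change. The climb to it is an 8.7 kcal/mol barrier above the complex of the two partners, in electronic energy at B3LYP-D3(BJ)/def2-SVP in the gas phase. Recomputed on the same geometry, the climb is a 9.6 kcal/mol barrier above the complex of the two partners, in electronic energy at ωB97M-V/def2-TZVP//B3LYP-D3(BJ)/def2-SVP in the gas phase.

At that saddle point I look at C8 with C2 and at C7 with N5. 46% into the stretch of the path in which the bonds change, the electronic energy at B3LYP-D3(BJ)/def2-SVP in the gas phase stands at 8.7 kcal/mol above the complex of the two partners; C8-C2 is 2.28 Å long (bond order 0.30), C7-N5 is 2.40 Å long (0.22).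

How far have C8-C2 and C7-N5 come there? Judged by how far the bond changes have come at the transition state, 26% on average (under 40% early, over 60% late), the transition state is early; the per cent of the stretch says where it lies on the way, which is another measure.

Do C8-C2 and C7-N5 change together or one after the other? Along the path C8-C2 and C7-N5 change together.

Then I look again at C8-C2 and C7-N5. 98% into the stretch of the path in which the bonds change, the electronic energy at B3LYP-D3(BJ)/def2-SVP in the gas phase stands at 39.8 kcal/mol below the complex of the two partners; C8-C2 is 1.68 Å long (bond order 0.92), C7-N5 is 1.59 Å long (0.92). At 98% of that stretch the path is not yet at its end: the energy there lies 16.6 kcal/mol above the minimum at the product end of the path. The calculation gives a reaction energy of -56.4 kcal/mol between the minima at the two ends of the path, in electronic energy at B3LYP-D3(BJ)/def2-SVP in the gas phase. With the geometries unchanged, a better level, ωB97M-V/def2-TZVP, gives this step a reaction energy of -63.5 kcal/mol.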